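`C[C:2](C)=[NH+:5][CH-:4]N.C[CH2:8]O`

Which bonds have to be made and broken among C2, C4 and C8? You read them off the labelled reaction: `C[C:2](C)=[NH+:5][CH-:4]N.C[CH2:8]O>>C[CH:2](C)[NH:5][CH:4](N)[CH:8](C)O`. The steps classed with this one are steps that start from two molecules, taken from a public data set and computed anew; they share one pattern of bonds with it: a carbon-carbon bond forms, a carbon-hydrogen bond forms, a carbon-hydrogen bond breaks and a carbon-nitrogen double bond becomes a single bond. The class takes in which changing bonds share an atom and leaves out all else in a structure; in size the members go up to 10 non-hydrogen atoms.

Here C4-C8 forms, C2-H8 forms, C8-H8 breaks, and C2-N5 drops to a single bond. What are the two molecules? The one with the formal charges is an open chain: C2 bears two methyl groups and a double bond to N5; N5 bears one hydrogen and a formal positive charge and is joined to C4; C4 bears one hydrogen, an amino group and a formal negative charge. The two formal charges cancel, giving a molecule with no net charge. The other molecule is ethanol, and C8 is its carbon with the hydroxyl group: C8 bears a methyl group, that hydroxyl group, H8 and one further hydrogen. Which atoms carry two changes? You find C8 in C4-C8 and C8-H8, and C2 in C2-H8 and C2-N5. What is new in the product? It is one neutral molecule: C4 now bears C8, C2 now bears the former H8, and N5 is an amine nitrogen with one hydrogen, carrying no formal charge.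

Geometries from B3LYP-D3(BJ)/def2-SVP; on them electronic energies in the gas phase, barriers from the separated molecules. Between B3LYP-D3(BJ)/def2-SVP and ωB97M-V/def2-TZVP this step's barrier moves by +2.9 kcal/mol: from 27.4 kcal/mol to 30.3 kcal/mol. Of its class 78 steps are computed alike: for them that move has a median of +3.1 kcal/mol, and eight of ten lie between +1.0 kcal/mol and +6.3 kcal/mol: this step lies inside that span. Here the allowance outweighs the class's median move, +3.1 kcal/mol; for a next step of this class computed alike, add the class's median to its barrier at B3LYP-D3(BJ)/def2-SVP and allow 3.2 kcal/mol either way for the barrier at ωB97M-V/def2-TZVP: it held in eight of ten or more of these steps. This step's own barriers, 27.4 kcal/mol at B3LYP-D3(BJ)/def2-SVP and 30.3 kcal/mol at ωB97M-V/def2-TZVP, differ by 2.9 kcal/mol; once the median is added the distance is 0.2 kcal/mol (the sum: 30.5 kcal/mol): within the allowance. This step is one of the 78 steps counted.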